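Student: How high is the barrier for this step, and how far does the number differ from one level of theory to another?

Tutor: Let us begin with the structures and come to the numbers afterwards. The step as drawn is `COC/[CH:5]=[N+:2]1\CCC(=O)[N-:1]1.C[N:8]=[CH2:6]>>COC[C@@H:5]1[N:2]2CCC(=O)[N:1]2[N:8](C)[CH2:6]1`. In the left-hand molecule, C5 carries a hydrogen and a methoxymethyl group and is doubly bonded to N2, which bears a formal positive charge. N2 belongs to a five-membered ring. Its neighbour in that ring, N1, bears a formal negative charge and is bonded to the carbonyl carbon. In the partner, N8 carries a methyl group and is doubly bonded to C6, a methylene end.

Now read across the arrow. Two bonds form, C5-C6 and N1-N8. C5-N2 drops to a single bond, and so does C6-N8. The formal charges on N1 and N2 are gone in the product as drawn. That product holds two fused five-membered rings.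

The step drawn here, read from left to right, is a 1,3-dipolar cycloaddition of an azomethine imine to an imine. This way round is one of two ways in which these two partners could add; calculation alone does not settle which way such partners take in an experiment.

The calculation located the saddle point of this step, which has the endo shape, and the minima on both sides at B3LYP-D3(BJ)/def2-SVP in the gas phase. Every other level you will meet is a single point on those geometries. Two questions are open. How high is the barrier at the geometry's own level? And what do the other levels give for the barrier and the reaction energy?

One convention comes in here: unless something else is named, barriers are counted from the separated molecules and given in electronic energy, in the gas phase, at B3LYP-D3(BJ)/def2-SVP. For the geometry's own level, the calculation arrives at a barrier of 14.6 kcal/mol in electronic energy above the separated molecules at B3LYP-D3(BJ)/def2-SVP in the gas phase. Its companion number is a reaction energy of -17.6 kcal/mol in electronic energy between the separate, relaxed molecules of the two sides at B3LYP-D3(BJ)/def2-SVP in the gas phase.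

Now take the other levels one at a time, beginning with B3LYP/6-31G(d). The single point on the saddle point yields a barrier of 22.4 kcal/mol in electronic energy above the separated molecules at B3LYP/6-31G(d)//B3LYP-D3(BJ)/def2-SVP in the gas phase. For the two sides of the step, the companion number is a reaction energy of -8.2 kcal/mol in electronic energy between the separate, relaxed molecules of the two sides at B3LYP/6-31G(d)//B3LYP-D3(BJ)/def2-SVP in the gas phase. With B3LYP-D3(BJ)/def2-SVP as the reference, B3LYP/6-31G(d)//B3LYP-D3(BJ)/def2-SVP gives a barrier, counted from the separated molecules, that is 7.8 kcal/mol higher, in electronic energy in the gas phase.

The remaining level is ωB97X-D/def2-TZVP. Its single point on that saddle point yields a barrier of 21.1 kcal/mol in electronic energy above the separated molecules at ωB97X-D/def2-TZVP//B3LYP-D3(BJ)/def2-SVP in the gas phase. The two sides of the step are then separated by a reaction energy of -18.3 kcal/mol in electronic energy between the separate, relaxed molecules of the two sides at ωB97X-D/def2-TZVP//B3LYP-D3(BJ)/def2-SVP in the gas phase. With B3LYP-D3(BJ)/def2-SVP as the reference, ωB97X-D/def2-TZVP//B3LYP-D3(BJ)/def2-SVP gives a barrier, counted from the separated molecules, that is 6.5 kcal/mol higher, in electronic energy in the gas phase.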